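Groups first, as drawn: `CC(=O)/[CH:5]=[CH:3]/[CH:4]=[CH2:9].COC(OC)[CH:7]=[O:6]>>COC(OC)[C@@H:7]1[C@@H:5](C(C)=O)[CH:3]=[CH:4][CH2:9][O:6]1`. As drawn, from left to right, this step is a hetero-Diels-Alder reaction of a diene with a heterodienophile.

On the diene, C5 carries the acetyl group and C9 is a bare methylene end, while C3 and C4 carry hydrogen. On the other molecule, the aldehyde carbon C7 carries the dimethoxymethyl group, and O6 is the aldehyde oxygen. Two bonds form: C5-C7 and C9-O6. C7-O6 drops to a single bond, C5-C3 drops to a single bond, C4-C9 drops to a single bond, and C3-C4 rises to a double bond. The drawn product closes a ring through C7, C5, C3, C4, C9 and O6.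

At the saddle point the reacting atoms form a ring of six atoms; this transition state is exo, with dimethoxymethyl as the reference group, and the acetyl carbonyl group is s-trans to the C5-C3 double bond. That saddle point and the minima on both sides were optimised at B3LYP-D3(BJ)/def2-SVP, and every other level here is a single point on those geometries.

How high is the barrier at the geometry's own level? How far does the number differ at each of the other levels? What is the reaction energy at each of them?

Convention for these notes: energies are given in electronic energy at B3LYP-D3(BJ)/def2-SVP in the gas phase and a barrier is counted from the separated molecules, unless something else is named.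

Shifts come first, taking one functional after another. The level that keeps the geometry's functional and swaps the basis set opens the list. Going from B3LYP-D3(BJ)/def2-SVP to B3LYP-D3(BJ)/6-31G(d)//B3LYP-D3(BJ)/def2-SVP, in electronic energy in the gas phase, moves the barrier, counted from the separated molecules, by 0.1 kcal/mol: the two values count as about the same. Now a different functional and a different basis set at once. Going from B3LYP-D3(BJ)/def2-SVP to M06-2X/def2-TZVP//B3LYP-D3(BJ)/def2-SVP, in electronic energy in the gas phase, raises the barrier, counted from the separated molecules, by 6.4 kcal/mol. Another functional on that same basis set comes next. Going from B3LYP-D3(BJ)/def2-SVP to ωB97M-V/def2-TZVP//B3LYP-D3(BJ)/def2-SVP, in electronic energy in the gas phase, raises the barrier, counted from the separated molecules, by 7.1 kcal/mol. The last functional appears on two basis sets, beginning with the one it shares with the geometry's own level. Going from B3LYP-D3(BJ)/def2-SVP to ωB97X-D/def2-SVP//B3LYP-D3(BJ)/def2-SVP, in electronic energy in the gas phase, raises the barrier, counted from the separated molecules, by 4.1 kcal/mol. Its partner uses the basis set of the two levels before it. Going from B3LYP-D3(BJ)/def2-SVP to ωB97X-D/def2-TZVP//B3LYP-D3(BJ)/def2-SVP, in electronic energy in the gas phase, raises the barrier, counted from the separated molecules, by 9.2 kcal/mol.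

Now the barriers themselves, in that same order, with the geometry's own level at the head. One set of structures, the saddle point and the minima on both sides as optimised at B3LYP-D3(BJ)/def2-SVP, gives a barrier in electronic energy above the separated molecules in the gas phase of 13.6 kcal/mol at B3LYP-D3(BJ)/def2-SVP, 13.5 kcal/mol at B3LYP-D3(BJ)/6-31G(d), 20.0 kcal/mol at M06-2X/def2-TZVP, 20.7 kcal/mol at ωB97M-V/def2-TZVP, 17.7 kcal/mol at ωB97X-D/def2-SVP and 22.8 kcal/mol at ωB97X-D/def2-TZVP.

Now the reaction energies, in the same order again. For the two reactants going over to the drawn product, the calculation gives a -27.7 kcal/mol reaction energy in electronic energy between the separate, relaxed molecules of the two sides at B3LYP-D3(BJ)/def2-SVP in the gas phase. Beside it stands a -25.9 kcal/mol reaction energy in electronic energy between the separate, relaxed molecules of the two sides at B3LYP-D3(BJ)/6-31G(d)//B3LYP-D3(BJ)/def2-SVP in the gas phase. Next comes a -28.2 kcal/mol reaction energy in electronic energy between the separate, relaxed molecules of the two sides at M06-2X/def2-TZVP//B3LYP-D3(BJ)/def2-SVP in the gas phase, and then a -28.3 kcal/mol reaction energy in electronic energy between the separate, relaxed molecules of the two sides at ωB97M-V/def2-TZVP//B3LYP-D3(BJ)/def2-SVP in the gas phase. The pair with the last functional opens with a -33.9 kcal/mol reaction energy in electronic energy between the separate, relaxed molecules of the two sides at ωB97X-D/def2-SVP//B3LYP-D3(BJ)/def2-SVP in the gas phase. Its partner is a -25.5 kcal/mol reaction energy in electronic energy between the separate, relaxed molecules of the two sides at ωB97X-D/def2-TZVP//B3LYP-D3(BJ)/def2-SVP in the gas phase.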